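Student: In `C/C(O)=C(/O)[C:1](N)([OH:6])[CH3:8]>>C/C(O)=C(/O)[C:1](N)=[O:6].[CH4:8]`, C8-H6 has to be made, and O6-H6 and C1-C8 have to be broken; what kind of step is that, and how should I read its barrier?

Tutor: In this step, as in every member of its class, a carbon-hydrogen bond forms, a carbon-carbon bond breaks, a hydrogen-oxygen bond breaks and a carbon-oxygen single bond becomes a double bond; the members are steps that start from one molecule, all from two public data sets and recomputed here. The sorting looks at the changing bonds and at which of them share an atom, at nothing beyond in the molecule; the members hold up to 10 non-hydrogen atoms. Start with the reactant, a single open-chain molecule. Its reacting centre is C1, a carbon that carries four groups: the hydroxyl group made of O6 and H6, the methyl group of C8, an amino group, and one carbon of a carbon-carbon double bond. That double bond bears a hydroxyl group on each of its two carbons, and its outer carbon bears a second methyl group as well. H6 passes from O6 to C8, two atoms that share C1 as their neighbour. At the saddle point the reacting atoms C1, O6, H6 and C8 form a ring of four atoms. The methyl group leaves C1 as C8 takes up H6. New in the products are two things: an amide group, in which C1 now bears O6 as its doubly bound oxygen, beside the amino group and the carbon of the double bond; and methane, a separate molecule in which C8 carries the former H6 as its fourth hydrogen.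

The two barriers told here count from the minimum at the reactant end of the path; in this class one molecule passes through the saddle point; all at B3LYP-D3(BJ)/def2-SVP, geometries and harmonic frequencies too, as an ideal gas at 298.15 K and 1 atm. Zero-point energy, thermal enthalpy and entropy all change on the way up; the first two changes, and minus the temperature times the third, make the electronic barrier a free energy of activation. In electronic energy the barrier is 63.6 kcal/mol, in free energy 56.4 kcal/mol: this step's correction comes to -7.2 kcal/mol. -1.6 kcal/mol is the entropy term by itself: translation and nearly all rotation of the single molecule carry through to the saddle point unchanged. In the 191 steps counted for this class the median correction is -5.2 kcal/mol, four in five from -6.4 kcal/mol to -3.9 kcal/mol; this step's correction lies under that range. On a further step of the class take 5.2 kcal/mol off the electronic barrier and keep a margin of 1.3 kcal/mol: that held in at least four of five counted steps. Here: 63.6 kcal/mol less 5.2 kcal/mol leaves 58.4 kcal/mol, against 56.4 kcal/mol computed: 2.0 kcal/mol apart, outside the margin.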